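Look at what sits on the reacting atoms in `Cl[C:2]([CH:8]=[CH2:4])=[CH2:6].C/[CH:5]=[CH:9]/C=O>>C[C@H:5]1[CH2:6][C:2](Cl)=[CH:8][CH2:4][C@@H:9]1C=O`. In the chlorine-bearing molecule, C2 carries the chlorine atom and stands between C6 and C8, and C4 and C6 are methylene ends. In the other molecule, what sits on C5? A methyl group. And on C9? A formyl group. On the right, C5, C6, C2, C8, C4 and C9 make up a six-membered ring, with the chlorine still on C2. Which bonds must change? Two bonds form: C4-C9 forms and C6-C5 forms. C8-C2 rises to a double bond. C4-C8 drops to a single bond. C2-C6 drops to a single bond. C9-C5 drops to a single bond. The step drawn here, read from left to right, is a Diels-Alder reaction.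

Now you turn to the calculation. The saddle point and the minima on both sides were optimised at B3LYP-D3(BJ)/def2-SVP, in gas phase. At the saddle point the reacting atoms form a ring of six atoms, and the shape is exo, with the formyl group s-cis to the reacting C9-C5 double bond. Every other level you meet here is a single point on those geometries. Two questions are open: how high is the barrier, and how far does its number differ from level to level? Unless something else is named, barriers are counted from the separated molecules and given in electronic energy, in the gas phase, at B3LYP-D3(BJ)/def2-SVP.

At the geometry's own level, the calculation finds a barrier that comes to 11.4 kcal/mol above the separated molecules, in electronic energy at B3LYP-D3(BJ)/def2-SVP in the gas phase. For the step as a whole you have a reaction energy that comes to -42.6 kcal/mol between the separate, relaxed molecules of the two sides, in electronic energy at B3LYP-D3(BJ)/def2-SVP in the gas phase.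

Keep the name of the method and change the basis set: what does B3LYP-D3(BJ)/6-31G(d) give? You get a barrier that comes to 11.0 kcal/mol above the separated molecules, in electronic energy at B3LYP-D3(BJ)/6-31G(d)//B3LYP-D3(BJ)/def2-SVP in the gas phase. Beside it stands a reaction energy that comes to -42.6 kcal/mol between the separate, relaxed molecules of the two sides, in electronic energy at B3LYP-D3(BJ)/6-31G(d)//B3LYP-D3(BJ)/def2-SVP in the gas phase. Going from B3LYP-D3(BJ)/def2-SVP to B3LYP-D3(BJ)/6-31G(d)//B3LYP-D3(BJ)/def2-SVP, in electronic energy in the gas phase, moves the barrier, counted from the separated molecules, by 0.4 kcal/mol: the two values count as about the same.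

On that basis set, what about B3LYP/6-31G(d)? Here you read a barrier that comes to 21.1 kcal/mol above the separated molecules, in electronic energy at B3LYP/6-31G(d)//B3LYP-D3(BJ)/def2-SVP in the gas phase. The step as a whole comes with a reaction energy that comes to -33.5 kcal/mol between the separate, relaxed molecules of the two sides, in electronic energy at B3LYP/6-31G(d)//B3LYP-D3(BJ)/def2-SVP in the gas phase. Going from B3LYP-D3(BJ)/def2-SVP to B3LYP/6-31G(d)//B3LYP-D3(BJ)/def2-SVP, in electronic energy in the gas phase, raises the barrier, counted from the separated molecules, by 9.7 kcal/mol.

Stay on that basis set for M06-2X/6-31G(d). This single point delivers a barrier that comes to 13.6 kcal/mol above the separated molecules, in electronic energy at M06-2X/6-31G(d)//B3LYP-D3(BJ)/def2-SVP in the gas phase. With it goes a reaction energy that comes to -49.2 kcal/mol between the separate, relaxed molecules of the two sides, in electronic energy at M06-2X/6-31G(d)//B3LYP-D3(BJ)/def2-SVP in the gas phase. Going from B3LYP-D3(BJ)/def2-SVP to M06-2X/6-31G(d)//B3LYP-D3(BJ)/def2-SVP, in electronic energy in the gas phase, raises the barrier, counted from the separated molecules, by 2.2 kcal/mol.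

Next on your list is the single point at PBE0-D3(BJ)/def2-SVP. You find a barrier that comes to 9.5 kcal/mol above the separated molecules, in electronic energy at PBE0-D3(BJ)/def2-SVP//B3LYP-D3(BJ)/def2-SVP in the gas phase. The two sides are then separated by a reaction energy that comes to -52.9 kcal/mol between the separate, relaxed molecules of the two sides, in electronic energy at PBE0-D3(BJ)/def2-SVP//B3LYP-D3(BJ)/def2-SVP in the gas phase. Going from B3LYP-D3(BJ)/def2-SVP to PBE0-D3(BJ)/def2-SVP//B3LYP-D3(BJ)/def2-SVP, in electronic energy in the gas phase, lowers the barrier, counted from the separated molecules, by 1.9 kcal/mol.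

And the last name on your list, ωB97M-V/def2-TZVP? Its single point yields a barrier that comes to 18.6 kcal/mol above the separated molecules, in electronic energy at ωB97M-V/def2-TZVP//B3LYP-D3(BJ)/def2-SVP in the gas phase. For the whole step it has a reaction energy that comes to -43.9 kcal/mol between the separate, relaxed molecules of the two sides, in electronic energy at ωB97M-V/def2-TZVP//B3LYP-D3(BJ)/def2-SVP in the gas phase. Going from B3LYP-D3(BJ)/def2-SVP to ωB97M-V/def2-TZVP//B3LYP-D3(BJ)/def2-SVP, in electronic energy in the gas phase, raises the barrier, counted from the separated molecules, by 7.2 kcal/mol.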